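`O=[C:9]([NH2:3])[CH2:4][C@H]1CO1`

Which of the bonds C4-H3, N3-H3 and C9-C4 are made, and which are broken, in `O=[C:9]([NH2:3])[CH2:4][C@H]1CO1>>C1O[C@H]1[CH3:4].O=[C:9]=[NH:3]`? Steps of two public data sets, computed anew, with the same pattern of forming, breaking and order-changing bonds between the same elements make up its class.

What is the starting molecule? It is a primary amide that carries an epoxide. C9 is the carbonyl carbon: it bears a doubly bonded oxygen, the amide nitrogen N3 and the methylene carbon C4. N3 bears two hydrogens, and H3 is one of them. C4 bears two hydrogens of its own and links C9 to a carbon of the epoxide. The epoxide is a ring of three atoms, two carbons and one oxygen. The ring carbon joined to C4 is a stereocentre and bears one hydrogen.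

Where does H3 go? N3-H3 breaks and C4-H3 forms, which takes H3 from the nitrogen to the carbon on the other side of C9.

What happens to the chain between those two atoms? C9-C4 breaks in the same step, and the molecule comes apart into two products. N3-C9 rises to a double bond.

Which atoms make up the reacting centre? At the saddle point, H3, N3, C9 and C4 form a ring of four atoms.

What becomes of the epoxide? None of its ring bonds is among those made or broken, and it leaves with C4 attached.

What is new in the products? One product is methyloxirane, in which C4 is now a methyl group bearing the former H3. The other is isocyanic acid, in which C9 bears two double bonds, one to N3 and one to oxygen, and N3 keeps a single hydrogen.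

Counted from the minimum at the reactant end of the path: electronic energies, gas phase, geometries from B3LYP-D3(BJ)/def2-SVP throughout. Between M06-2X/def2-TZVP and ωB97M-V/def2-TZVP this step's barrier moves by +0.1 kcal/mol: from 84.7 kcal/mol to 84.8 kcal/mol. Its class, 175 steps computed alike, has a median of -0.5 kcal/mol for that change, with eight of ten from -2.0 kcal/mol to +0.7 kcal/mol: this step lies inside that span. The class's median move, -0.5 kcal/mol, is small: what counts on a next step of this class computed alike is the allowance: the barrier at M06-2X/def2-TZVP with the median added came within 1.5 kcal/mol of the barrier at ωB97M-V/def2-TZVP in eight of ten or more of these steps. For this step the sum is 84.2 kcal/mol and the barrier at ωB97M-V/def2-TZVP 84.8 kcal/mol: 0.6 kcal/mol apart, within the allowance; with nothing added the two barriers lie 0.1 kcal/mol apart; this step is one of the 175 steps counted.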